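What could the forecaster see? It could see structures, the bonds that change, the level and the medium. It could see no energy, no length and no charge. The drawing is this: `CN(C)C(=O)C(C)(C)[c:8]1[n:6][s:3][c:5](=O)[o:1]1>>CN(C)C(=O)C(C)(C)[C:8]#[N+:6][S-:3].O=[C:5]=[O:1]`. The step drawn here, read from left to right, is a loss of carbon dioxide from a 1,3,4-oxathiazol-2-one to a nitrile sulfide.

What can be read off it? The drawn ring has five members. Its atoms run O1, C8, N6, S3, C5 and back to O1. C5 carries a carbonyl oxygen outside the ring, and C8 carries a carbon with two methyl groups and the dimethylamide group. C8-O1 and S3-C5 break. On the right of the arrow, C8 and N6 are drawn with a triple bond, and C5 and O1 stand in carbon dioxide. What has to be known, then? We need the stretch of each breaking bond at the transition state, how far the step has come there, and how high the barrier stands.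

The forecaster expected the nitrile sulfide to be an expensive fragment, and it reasoned that the barrier would climb with that cost. The substituent on C8 should matter little, since the forecaster judged the quaternary carbon to insulate the dimethylamide group from the ring. The barrier was expected to stay near that of a plain alkyl-substituted ring. The forecaster pictured C8-O1 stretching as C8-N6 took on triple-bond character. S3-C5 would start out long and soft, and it should stretch the more of the two. Carbon dioxide was expected to form readily once that bond weakened. Given the cost of the step and the stretch of both bonds, the forecaster concluded that the transition state would lie past the midpoint and be late.

Each of these items now needs a number. What happens to the carbon-oxygen bond? The optimised structures have C8-O1 at 1.36 Å at the reactant end of the path and then C8-O1 at 2.07 Å at the transition state. The forecast of 1.90 Å for C8-O1 was 0.17 Å too short.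

And the sulfur-carbon bond? The computed path takes it from S3-C5 at 1.79 Å at the reactant end of the path to S3-C5 at 2.13 Å at the transition state. The forecast of 2.35 Å for S3-C5 was 0.22 Å too long. The guess that S3-C5 would stretch the more of the two does not hold: C8-O1 stretches more.

Lengths say where atoms stand, so how far has each bond come in electronic terms? Bond order is the measure to ask for next, and the charges are IAO charges and the bond orders are of Wiberg's kind, in the IAO basis, at B3LYP-D3(BJ)/def2-SVP. The two breaking bonds come out with a C8-O1 bond order of 0.26 at the transition state and an S3-C5 bond order of 0.57. For the bonds that stay, the calculation has a C8-N6 bond order of 2.28 and a C5-O1 bond order of 1.52. How far along the way does that put the breaking pair? C8-O1 has made 75% of its change in bond order, and S3-C5 has made 46% of its change in bond order. On average the two breaking bonds stand at 60% of their change in bond order. The blind forecast that the transition state would be late holds: this is a late transition state.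

Does charge shift on the atoms of the breaking bonds? Each atom has to be read at both points. One finds O1 with a charge of -0.30 e at the reactant end of the path and O1 with a charge of -0.46 e at the transition state. The same comparison gives C5 with a charge of 0.36 e at the reactant end of the path and C5 with a charge of 0.50 e at the transition state. For the sulfur end there is S3 with a charge of 0.34 e at the reactant end of the path and S3 with a charge of 0.12 e at the transition state.

The last questions need energies, and energies need a convention: the level is ωB97M-V/def2-TZVP//B3LYP-D3(BJ)/def2-SVP in the gas phase and the energies are given in electronic energy with zero-point energy, unless something else is named; a barrier is counted from the minimum at the reactant end of the path. How much energy does the whole step take in? The calculation assigns it a reaction energy in electronic energy with zero-point energy between the minima at the two ends of the path at ωB97M-V/def2-TZVP//B3LYP-D3(BJ)/def2-SVP in the gas phase that comes to 13.4 kcal/mol. And what has to be crossed on the way? The climb comes out as a barrier in electronic energy with zero-point energy above the minimum at the reactant end of the path at ωB97M-V/def2-TZVP//B3LYP-D3(BJ)/def2-SVP in the gas phase that comes to 36.1 kcal/mol. The blind forecast of 31.0 kcal/mol for the barrier in electronic energy with zero-point energy above the minimum at the reactant end of the path at ωB97M-V/def2-TZVP//B3LYP-D3(BJ)/def2-SVP in the gas phase was 5.1 kcal/mol too low.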